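`O=C(C(F)(F)F)[C:8]#[N+:9][S-:1].[CH2:5]=[O:2]`

C8, one reacting carbon, carries a carbonyl group that bears a trifluoromethyl group; C5, the other reacting carbon, carries two hydrogens and is doubly bonded to O2. The reaction as drawn is `O=C(C(F)(F)F)[C:8]#[N+:9][S-:1].[CH2:5]=[O:2]>>O=C(C(F)(F)F)[C:8]1=[N:9][S:1][CH2:5][O:2]1`. The step drawn here, read from left to right, is a 1,3-dipolar cycloaddition of a nitrile sulfide to a carbonyl group. On the reactant side stand two separate molecules. One of them, `O=C([C:8]#[N+:9][S-:1])C(F)(F)F`, is the nitrile sulfide: C8 and N9 share a triple bond, N9 carries a formal positive charge, and S1, at the end of the chain, carries a formal negative charge. The other, `[CH2:5]=[O:2]`, is formaldehyde, neutral as drawn. On the product side stands one molecule, `O=C([C:8]1=[N:9][S:1][CH2:5][O:2]1)C(F)(F)F`, with a five-membered ring that contains one oxygen, one sulfur, one nitrogen and two carbon atoms. Two bonds are new there: C8-O2 forms between the carbon of the former triple bond and the oxygen of formaldehyde, and S1-C5 forms between the sulfur and the carbon of formaldehyde. As drawn, C8-N9 is a double bond on the product side, and O2-C5 drops to a single bond. C5 is a ring methylene carbon on the product side. The formal charges on N9 and S1 are gone. Both reaction energies are taken between the separate, relaxed molecules of the two sides, the reactant side's energy being taken off the product side's; in this class two molecules become one; everything here is at B3LYP-D3(BJ)/def2-SVP in the gas phase, the geometries and harmonic frequencies too. The correction of this step is +4.6 kcal/mol: its reaction energy is -37.5 kcal/mol in electronic energy and -32.9 kcal/mol with zero-point energy. The correction is a change in zero-point energy, the energy that every vibration keeps even at absolute zero: one molecule made from two has more vibrations than the two had together. Taking every class together, over 22,029 computed steps in which two molecules become one, none larger than 28 non-hydrogen atoms, the correction has a median of +4.5 kcal/mol, and four in five lie between +3.4 kcal/mol and +5.6 kcal/mol; a step of an unknown class can go by this: add 4.5 kcal/mol to its electronic reaction energy, give or take 1.1 kcal/mol. That margin comes from the classes counted, most of them cycloadditions, and holds less often outside them. For the 63 steps counted in this class alone the correction has a median of +3.7 kcal/mol and spans +3.1 kcal/mol to +4.6 kcal/mol in four cases of five; this step's own correction lies at the upper end of that range. The finer rule puts the reaction energy with zero-point energy of a further step of the class at its electronic reaction energy plus 3.7 kcal/mol, margin 0.9 kcal/mol (how far that range reaches from its median); a margin here is on the correction alone, not on the reaction energy's own accuracy. Worked on this step, the rule by the count of molecules gives -33.0 kcal/mol; computed: -32.9 kcal/mol; 0.1 kcal/mol apart, inside the count's margin of 1.1 kcal/mol. The class's rule yields -37.5 kcal/mol plus 3.7 kcal/mol, that is -33.8 kcal/mol, and leaves 0.9 kcal/mol to the computed -32.9 kcal/mol: inside the class's margin of 0.9 kcal/mol; here the coarser rule comes nearer. For steps of this kind the more reliable ωB97M-V/def2-TZVP puts the electronic reaction energy about 10 kcal/mol lower than B3LYP-D3(BJ)/def2-SVP does, which would make it about -48 kcal/mol for this step.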